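One bond has to form and one has to break in `COC[C:1]#[N+:7][CH-:3]/[CH:8]=[CH:6]\[CH3:5]>>COC/[CH:1]=[N:7]/[CH:3]=[CH:8]\[CH:6]=[CH2:5]`: H5-C1 forms and H5-C5 breaks. As drawn, from left to right, this step is a [1,6] shift of hydrogen from a methyl group, cis to the dipole on the far carbon of the vinyl group, to the nitrile carbon of a C-vinyl nitrile ylide, giving a 2-azatriene. What else has to change? Reading the drawing atom by atom, H5 starts on the methyl carbon C5 and ends on C1, the carbon that carries the methoxymethyl group, and between those two atoms lies the chain C6, C8, C3, N7. In the reactant N7 bears a formal positive charge and C3 a formal negative one; the product carries neither. C5-C6 rises to a double bond, C6-C8 drops to a single bond and C8-C3 rises to a double bond. The carbon-nitrogen triple bond of the reactant becomes a double bond in the product.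

All of that is drawing, and a drawing carries no energy. So a sceptic has to ask what must be known. How high is the saddle point between these two structures? Does that height stay put when the method changes on the same geometries? Does it stay put once a continuum surrounds the molecule? And what energy separates the two ends of the path?

Before any of these can have an answer, the word barrier needs a definition: energies are given in electronic energy at ωB97M-V/def2-TZVP//B3LYP-D3(BJ)/def2-SVP in the gas phase and a barrier is counted from the reactant at its lowest located minimum, unless something else is named. With that settled, the step has a barrier of 15.1 kcal/mol at ωB97M-V/def2-TZVP//B3LYP-D3(BJ)/def2-SVP in the gas phase, in electronic energy, above the reactant at its lowest located minimum.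

That is one number for one saddle point. Is it the only defensible one? Hold the geometries fixed and change the method alone. On the geometries optimised at B3LYP-D3(BJ)/def2-SVP, the saddle point's and those of the minima on both sides, the barrier in electronic energy above the reactant at its lowest located minimum in the gas phase comes to 12.4 kcal/mol at B3LYP-D3(BJ)/def2-SVP, 14.1 kcal/mol at B3LYP-D3(BJ)/def2-TZVP, 15.3 kcal/mol at M06-2X/6-311+G(d,p), 13.9 kcal/mol at ωB97X-D/6-311+G(d,p) and 15.1 kcal/mol at ωB97M-V/def2-TZVP. How far does each figure stand from the one belonging to the method that optimised the geometries? Taking them one at a time, going from B3LYP-D3(BJ)/def2-SVP to B3LYP-D3(BJ)/def2-TZVP//B3LYP-D3(BJ)/def2-SVP, in electronic energy in the gas phase, raises the barrier, counted from the reactant at its lowest located minimum, by 1.7 kcal/mol. Likewise, going from B3LYP-D3(BJ)/def2-SVP to M06-2X/6-311+G(d,p)//B3LYP-D3(BJ)/def2-SVP, in electronic energy in the gas phase, raises the barrier, counted from the reactant at its lowest located minimum, by 2.9 kcal/mol. In the remaining case, going from B3LYP-D3(BJ)/def2-SVP to ωB97X-D/6-311+G(d,p)//B3LYP-D3(BJ)/def2-SVP, in electronic energy in the gas phase, raises the barrier, counted from the reactant at its lowest located minimum, by 1.5 kcal/mol.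

The question of the surroundings is still open. Three continuum calculations address it. In the first, the barrier, counted from the reactant at its lowest located minimum, rises by 1.2 kcal/mol on the way from the gas phase into a conductor-like polarizable continuum model of acetonitrile, at B3LYP-D3(BJ)/def2-SVP, in electronic energy. In the second, the barrier, counted from the reactant at its lowest located minimum, rises by 1.6 kcal/mol on the way from the gas phase into the SMD (solvation model based on density) continuum model of acetonitrile, at B3LYP-D3(BJ)/def2-SVP, in electronic energy. In the third, the barrier, counted from the reactant at its lowest located minimum, moves by 0.6 kcal/mol on the way from the gas phase into a conductor-like polarizable continuum model of toluene, at B3LYP-D3(BJ)/def2-SVP, in electronic energy: the two values count as about the same.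

What remains is the destination of the step. The step has a reaction energy of -15.5 kcal/mol at B3LYP-D3(BJ)/def2-SVP in the gas phase, in electronic energy, between the minima at the two ends of the path. It has a reaction energy of -21.2 kcal/mol at ωB97M-V/def2-TZVP//B3LYP-D3(BJ)/def2-SVP in the gas phase, in electronic energy, between the minima at the two ends of the path.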